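The bonds to be made and broken carry their atom labels in the reaction as drawn: `N#Cc1ccc([C@@:5]2(C(F)(F)F)[CH2:7][C:1](=O)[O:8]2)cc1>>N#Cc1ccc([C:5](C(F)(F)F)=[O:8])cc1.O=[C:1]=[CH2:7]`. The step drawn here, read from left to right, is a [2+2] cycloreversion of a beta-lactone to a ketene and a carbonyl compound. Two bonds break: C7-C5 and O8-C1. No pair of atoms is joined on the product side that stood apart on the reactant side. Two bonds already present change in the drawing instead: C5-O8 rises to a double bond, and C7-C1 rises to a double bond.

The reactant is a single molecule with a four-membered ring. Going round that ring, C1 joins C7, C7 joins C5, C5 joins O8, and O8 joins C1. C1 is the carbonyl carbon of the lactone, with its own oxygen outside the ring. C7 is a methylene carbon with two hydrogens. C5 carries a trifluoromethyl group and a benzene ring, and that ring has a cyano group para to C5. C5 is drawn with a defined configuration, as a stereocentre.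

The product side has two molecules. One is an aryl trifluoromethyl ketone, in which O8 is the carbonyl oxygen on C5. C5 has three partners there, and the drawing gives it no configuration. The other molecule is ketene itself, the parent compound of its kind, with C7 as its methylene end and C1 as the central carbon, double-bonded to its oxygen.

Electronic energies in the gas phase are used throughout; the geometries come from B3LYP-D3(BJ)/def2-SVP and stay the same at both levels; reaction energies are differences between the separate, relaxed molecules of the two sides. This step's reaction energy is 25.9 kcal/mol at B3LYP/def2-SVP and 31.4 kcal/mol at B3LYP-D3(BJ)/def2-SVP; that is a shift of +5.5 kcal/mol. Among the 167 steps counted for this class, the shift has its median at +5.4 kcal/mol; +3.8 kcal/mol to +6.6 kcal/mol holds eight of ten; this step is among those counted and lies inside that span. On a further step of the class, the reaction energy at B3LYP-D3(BJ)/def2-SVP is estimated as the one at B3LYP/def2-SVP plus 5.4 kcal/mol; the margin is 1.6 kcal/mol, that span's farthest reach from its median; that margin is on the change of level alone. For this step the rule yields 25.9 kcal/mol plus 5.4 kcal/mol, that is 31.3 kcal/mol, against 31.4 kcal/mol at B3LYP-D3(BJ)/def2-SVP, a gap of 0.1 kcal/mol, inside the margin.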